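Exam question: follow the step `Clc1ccccc1[C:1]1=[CH:3][C:8](=[O:9])[C:4](=[O:5])[O:10]1>>Clc1ccccc1[C:1]([CH:3]=[C:8]=[O:9])=[O:10].[C-:4]#[O+:5]` along its path, say how the bonds change, and state how high its barrier is.

The reacting carbon C4 carries the carbonyl oxygen O5 and sits between the ring oxygen O10 and C8, which carries the carbonyl oxygen O9. C8 is bonded to C3, which is double-bonded to C1, and C1 bears the chlorophenyl group and the ring oxygen O10. The ring of the reactant `[O:9]=[C:8]1[CH:3]=[C:1](c2ccccc2Cl)[O:10][C:4]1=[O:5]` has five members. O10-C4 and C4-C8 break. C4 leaves with O5 as `[C-]#[O+]`, and the remaining atoms form `[O:9]=[C:8]=[CH:3][C:1](=[O:10])c1ccccc1Cl`. In the drawing, O10-C1 rises to a double bond, C8-C3 rises to a double bond, C4-O5 rises to a triple bond and C3-C1 drops to a single bond. The step drawn here, read from left to right, is a loss of carbon monoxide from a furan-2,3-dione to an alpha-oxoketene.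

The forecaster judged C4-C8 to be the weakest bond in the ring. It reasoned that C4-C8 would lengthen first and that O10-C4 would follow once the carbon fragment had begun to leave. The forecaster expected a path in two stages through a single transition state. The forecaster thought the loss of carbon monoxide would be close to thermoneutral, so the transition state should sit central on the path. The forecaster reasoned that the rigid ring and the breaking of a carbon-oxygen bond would set the height of the barrier, and that conjugation with the aryl group would lower it.

What follows is electronic energy at B3LYP-D3(BJ)/def2-SVP in the gas phase wherever nothing else is named, with each barrier counted from the minimum at the reactant end of the path. The charges are IAO charges and the bond orders are of Wiberg's kind, in the IAO basis. For the two bonds at C4, 23% into the stretch of the path in which the bonds change, the electronic energy at B3LYP-D3(BJ)/def2-SVP in the gas phase stands at 21.4 kcal/mol above the minimum at the reactant end of the path; O10-C4 is 1.79 Å long (bond order 0.54), C4-C8 is 1.75 Å long (0.71).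

Where does the transition state lie? The transition state comes at 48% of the stretch of the path in which the bonds change. As to its place on the way, the blind forecast that the transition state would be central does not hold: the two breaking bonds have made 67% of their change in bond order at the transition state, on average: by that measure (under 40% early, over 60% late) it is late; where it lies on the way, in per cent of the stretch, is another measure.

Do O10-C4 and C4-C8 change together or one after the other? O10-C4 is half changed at 26% of the stretch of the path in which the bonds change, and C4-C8 is half changed at 43% of that stretch. O10-C4 is further along than C4-C8 at the transition state. The blind forecast that C4-C8 would change before O10-C4 along the path does not hold: along the path C4-C8 lags behind O10-C4. On the shape of the profile, the forecast that the path would run in two stages does not hold: the path runs in one stage.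

For O10-C4 and C4-C8 once more, 49% into the stretch of the path in which the bonds change, the electronic energy at B3LYP-D3(BJ)/def2-SVP in the gas phase stands at 29.3 kcal/mol above the minimum at the reactant end of the path; O10-C4 is 2.08 Å long (bond order 0.24), C4-C8 is 2.07 Å long (0.36). At 49% of that stretch the path is not yet at its end: the energy there lies 9.9 kcal/mol above the minimum at the product end of the path. The step has a reaction energy of 19.4 kcal/mol in electronic energy between the minima at the two ends of the path at B3LYP-D3(BJ)/def2-SVP in the gas phase. At this level and between these minima, the step is further uphill than the forecaster's guess of close to thermoneutral.

How high is the barrier? The calculation gives a barrier of 28.3 kcal/mol in electronic energy above the minimum at the reactant end of the path at ωB97M-V/def2-TZVP//B3LYP-D3(BJ)/def2-SVP in the gas phase. Beside it stands a barrier of 29.3 kcal/mol in electronic energy above the minimum at the reactant end of the path at B3LYP-D3(BJ)/def2-SVP in the gas phase. The blind forecast of 28.0 kcal/mol for the barrier in electronic energy above the minimum at the reactant end of the path at B3LYP-D3(BJ)/def2-SVP in the gas phase was 1.3 kcal/mol too low, which counts as a hit. With the geometries unchanged, a better level, ωB97M-V/def2-TZVP, gives this step a reaction energy of +12.2 kcal/mol.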